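The same rings and the same groups stand on both sides of this step. Here is the drawing: `c1c(OC)ccc2c1[o:2][c:5](-[c:6]1[c:8](cc(O)c[cH:9]1)[OH:3])[c:1]2[CH3:7]`. I find the moving part first: C5-C6, the bond between the oxygen ring and the ring with the hydroxy groups. No bond forms or breaks: this is a biaryl-type turn through the plane. I look at the atoms flanking that bond. Around C5-C6, C8 bears a hydroxy group, C9 bears a hydrogen, C1 bears a methyl group and O2 is bare. OrbMol v2 (a neural network potential) gave both geometries and energies.

The forecaster saw only the drawing and the motion. It reasoned that the electron-rich rings favoured lying in one plane, and that H3 on the hydroxyl at C8 could point at O2 and add a contact, though a weak one, because that ring oxygen was a poor acceptor and the geometry was bent. Against this stood the methyl on C1, whose hydrogen H7 crowded H9 on C9 in the flat form. The forecaster judged that strain mild, because the fused oxygen ring splayed its substituents outward and the methyl could rotate to straddle H9. It settled on a shallow double well, with a twist just large enough to relieve the methyl contact while keeping most of the conjugation and the hydrogen bond. Passing through the plane seemed cheap, because flattening regained conjugation and strengthened the oxygen contact while only the methyl clash rose.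

Now I open the calculation. The potential imitates ωB97M-V/def2-TZVPD. I start with the shape. The twist about C5-C6 is about 40° in the starting form, 0° at the top of the barrier and about 40° in the final form. For the twist at the start the forecast was 20°, about 20° too narrow. I stop at the crossing and follow the atoms. At the top of the barrier C1 faces C9 and O2 faces C8. The dihedral angle C1-C5-C6-C8 measures 180° at the top of the barrier. One edge first. Where C1 passes C9, H7···H9 closes to 2.18 Å at the top of the barrier. Now the other. At the top of the barrier, where O2 meets C8, O2···H3 is down to 1.78 Å. I check the frame. C5-C6 keeps the value 1.46 Å from start to end. The angle C5-C6-C9 keeps the value 120° from start to end. Then I turn to the energy. The measure is gas-phase electronic energy, from the first minimum. I read the climb: the passage costs a barrier of 1.9 kcal/mol. A single starting conformer stands behind the barrier. I set the forecast beside it. For the barrier the forecast stood at 0.5 kcal/mol, 1.4 kcal/mol too low. I compare the two ends. The end minus the start is 0.0 kcal/mol, too little to call one the lower. Only this passage was computed, not the one that brings C1 past C8.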